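What sits on the reacting atoms, before anyone computes anything? The reaction as drawn is `C[CH:8]=[O:4].C=[C:3](C)[CH:7](C)[NH2:5]>>[H]/[N:5]=[CH:7]/C.C=[C:3](C)[CH:8](C)[OH:4]`. C8 is the aldehyde carbon: it carries a methyl group and a hydrogen and is double-bonded to O4. C7 carries a methyl group, a hydrogen, the amino nitrogen N5 and C3. C3 is an alkene carbon: besides its bond to C7 it bears a methyl group and a methylene end. N5 carries two hydrogens, and one of them is H5. Three methyl groups thus sit next to the reacting atoms, on C8, on C7 and on C3.

What has to change? Two bonds form and two break. Comparing the two sides, C3-C8 forms and H5-O4 forms, while C7-C3 breaks and N5-H5 breaks. C7-N5 rises to a double bond and C8-O4 drops to a single bond. At the transition state the atoms C3, C8, O4, H5, N5 and C7 make up a ring of six atoms.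

What might someone reason from these drawings alone? The forecaster pictured the electrons running in one closed loop around the ring, and it expected one stage through one saddle. The forecaster reasoned that cutting a carbon-carbon bond between a saturated carbon and an alkene carbon would be costly. It thought the hydrogen shift would not greatly lower the barrier. The forecaster pictured C3 as the nucleophile that would start the attack on the carbonyl. It reasoned that H5 would complete its move only once O4 had gathered negative charge. The forecaster concluded that C3-C8 would change before H5-O4. The forecaster judged the transition state late because it thought the broken bond strong and the products only moderately favoured.

What has to be settled from here on? How high does the saddle stand, where does it lie on the path, and in what sequence do the bonds change? Before any number can mean something, the terms have to be fixed. The level is B3LYP-D3(BJ)/def2-SVP in the gas phase and the energies are given in electronic energy, unless something else is named; a barrier is counted from the complex of the two partners. By bond order is meant the Wiberg bond order in the IAO basis.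

Now the path, from the reactant end onward. Look at C3 and H5 in the ring: which atoms hold them, and how firmly, in the middle of the stretch? 50% into the stretch of the path in which the bonds change, the electronic energy at B3LYP-D3(BJ)/def2-SVP in the gas phase stands at 58.0 kcal/mol above the complex of the two partners; C3-C8 is 1.95 Å long (bond order 0.46), H5-O4 is 1.73 Å long (0.11), C7-C3 is 2.10 Å long (0.47), N5-H5 is 1.04 Å long (0.79).

Is this point already the top of the climb, or does the saddle lie beyond it? The transition state lies at 57% of the stretch of the path in which the bonds change. And how high is that saddle? The calculation arrives at a 59.0 kcal/mol barrier in electronic energy above the complex of the two partners at B3LYP-D3(BJ)/def2-SVP in the gas phase. Right beside it stands a 66.9 kcal/mol barrier in electronic energy above the complex of the two partners at ωB97M-V/def2-TZVP//B3LYP-D3(BJ)/def2-SVP in the gas phase. The blind forecast of 40.0 kcal/mol for the barrier in electronic energy above the complex of the two partners at B3LYP-D3(BJ)/def2-SVP in the gas phase was 19.0 kcal/mol too low. As for where the saddle stands, the blind forecast that the transition state would be late does not hold: judged by how far the bond changes have come, the transition state is early.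

How do the bonds compare at that one point? At the carbon end of the ring, C7-C3 and C3-C8 are about equally far along at the transition state. Across the ring, at the transition state, H5-O4 is less advanced than C3-C8. For the two bonds at the hydrogen, at the transition state, N5-H5 and H5-O4 are about equally far along.

That describes one point only. What of the course along the whole stretch: do the bonds change together or one after the other? For the new carbon-carbon bond, C3-C8 is half changed at 51% of the stretch of the path in which the bonds change. For the new bond to oxygen, H5-O4 is half changed at 79% of that stretch. At H5, along the path N5-H5 and H5-O4 change together. Concerning the sequence, the blind forecast that C3-C8 would change before H5-O4 along the path holds: along the path H5-O4 lags behind C3-C8. The forecast that the path would run in one stage holds: the path has a single stage.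

Next comes a look past the saddle. Where does H5 stand between N5 and O4 there, and what holds C3? 75% into the stretch of the path in which the bonds change, the electronic energy at B3LYP-D3(BJ)/def2-SVP in the gas phase stands at 52.0 kcal/mol above the complex of the two partners; C3-C8 is 1.72 Å long (bond order 0.81), H5-O4 is 1.43 Å long (0.30), C7-C3 is 2.32 Å long (0.17), N5-H5 is 1.17 Å long (0.59). At 75% of that stretch the path is not yet at its end: the energy there lies 52.1 kcal/mol above the minimum at the product end of the path. Then comes a reaction energy in electronic energy between the minima at the two ends of the path at B3LYP-D3(BJ)/def2-SVP in the gas phase that comes to -0.1 kcal/mol.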